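`CNC(=O)[C:7]([O:9][CH2:2][CH:8]=[CH2:6])=[CH2:5]`

C5-C6 forms and O9-C2 breaks: these are the two bonds that the reaction has to make and to break. The reactant is one open-chain molecule, an ether whose oxygen, O9, links two unsaturated carbon fragments: `CNC(=O)[C:7]([O:9][CH2:2][CH:8]=[CH2:6])=[CH2:5]`. On one side of O9 stands C7, a doubly bonded carbon whose partner is the methylene end C5. On the other side stands the methylene carbon C2, which carries C8, a carbon with one hydrogen, doubly bonded to the methylene end C6. C7 also carries an amide group, whose nitrogen bears a methyl group and one hydrogen. That amide group is the only substituent on the six reacting atoms: C5, C6 and C2 each hold two hydrogens, and C8 holds one. Read along the chain, the reacting atoms run C5, C7, O9, C2, C8, C6; at the transition state they form a ring of six atoms, in the shape of a boat.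

The other bonds of this chain change their order. C7-O9 rises to a double bond, and O9 ends as a carbonyl oxygen on C7. C2-C8 rises to a double bond, and C2 becomes the methylene end of a terminal alkene. C5-C7 drops to a single bond, and C8-C6 drops to a single bond.

The product, `CNC(=O)[C:7](=[O:9])[CH2:5][CH2:6][CH:8]=[CH2:2]`, is again one open-chain molecule, and it holds no ether oxygen. C7 is now a ketone carbon, and the amide group stays bonded to it, so the ketone and amide carbonyl groups stand side by side. From C7 a chain runs through the two methylene groups C5 and C6 to C8, which is doubly bonded to C2 at the end of the chain. The methyl group stays on the amide nitrogen. C5 and C6, the two methylene ends of the reactant, now stand adjacent in the middle of the chain, and C2, once bound to oxygen, is the terminal carbon.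

45 reactions that we have computed ourselves make up a card of this reaction's class: each, as drawn, a Claisen-type [3,3]-sigmatropic rearrangement of an allyl vinyl or allyl aryl ether, sulfide or amine, each with a path that joins its two ends; all of them are computed here along the path that passes through a boat-shaped saddle point, and start from an allyl vinyl ether with at most one group, at position 2. A barrier counts from the minimum at the reactant end of the path; all energies are electronic, at ωB97M-V/def2-TZVP//B3LYP-D3(BJ)/def2-SVP in the gas phase. The card's median barrier is 33.2 kcal/mol, and eight of ten of its barriers lie between 26.7 kcal/mol and 35.8 kcal/mol. The card's test on itself: each member is left out in turn and given the median of the others; the mean absolute error is 2.0 kcal/mol, and 62% of the estimates lie within two kcal/mol. Made without this reaction, the estimate is 33.2 kcal/mol. Its calculated barrier is 32.7 kcal/mol. Against the card's middle eight tenths this barrier lies inside the span. The estimate is 0.5 kcal/mol too high; this miss is smaller than the card's mean error, 2.0 kcal/mol. At the saddle point, C5-C6: between 2.39 Å and 2.53 Å in eight of ten of the card's reactions, 2.40 Å by the card's estimate, 2.42 Å in the calculation; O9-C2: between 1.92 Å and 1.97 Å in eight of ten of the card's reactions, 1.94 Å by the card's estimate, 1.97 Å in the calculation. Judged by how far the bond changes have come, the transition state is central.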